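`C#C[C:5](C)([C:8](=C)C)[CH2:1][CH:4]=O`

The case turns on one crowded carbon and its neighbours, and the drawn structures already say a good deal about it. C5 is quaternary: it bears a methyl group, an ethynyl group, the isopropenyl carbon C8 and the methylene carbon C1. C8 carries its own methyl group and a double bond to a terminal methylene. C1 links C5 to C4, the carbon of the aldehyde group. The reaction as drawn is `C#C[C:5](C)([C:8](=C)C)[CH2:1][CH:4]=O>>C#C[C:5](C)=[CH2:1].C=[C:8](C)[CH:4]=O`.

Setting the two sides against each other gives the bookkeeping. One molecule becomes two. C8-C4 forms, C8-C5 breaks, C4-C1 breaks, and C5-C1 rises to a double bond. The two bonds that break share no atom. The aldehyde carbon leaves C1 and arrives on C8, so that C5 keeps its methyl and ethynyl groups in one fragment, while C8 keeps its methyl group and its double bond in the other. The triple bond and the aldehyde group appear on both sides as drawn, and neither stands among the bonds that change. The reacting atoms C1, C4, C5 and C8 form a ring of four atoms at the transition state.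

A forecaster working from the structures alone would start from that ring. The forecaster reasoned that a four-centre geometry would offer no allowed pericyclic route, and it judged that partial diradical character would add to the cost of the step. Breaking C4-C1 was thought to release a formyl-type radical that its oxygen would help to stabilize, while breaking C8-C5 would leave a poor vinyl-type radical at C8. The forecaster concluded that C4-C1 would lengthen before C8-C5 began to stretch. The path should then run in two stages through one transition state, with the cleavage at C1 and then the coupled shift at C8. The transition state was thought to be central.

What follows keeps to the calculation of this one step. For the energies, energies are given in electronic energy at B3LYP-D3(BJ)/def2-SVP in the gas phase, unless something else is named, and a barrier is counted from the minimum at the reactant end of the path. Bond orders are Wiberg bond orders in the IAO basis.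

Along the path, the atoms to watch are those of the ring, and the three bonds that join or part them give the clearest view. 3% into the stretch of the path in which the bonds change, the electronic energy at B3LYP-D3(BJ)/def2-SVP in the gas phase stands at 27.3 kcal/mol above the minimum at the reactant end of the path; C8-C4 is 2.29 Å long (bond order 0.06), C8-C5 is 1.73 Å long (0.87), C4-C1 is 1.52 Å long (0.97).

Where does the transition state lie? The transition state lies at 46% of the stretch of the path in which the bonds change. The blind forecast that the transition state would be central holds: judged by how far the bond changes have come, the transition state is central.

The same three bonds at this summit are the next thing to look at. 46% into the stretch of the path in which the bonds change, the electronic energy at B3LYP-D3(BJ)/def2-SVP in the gas phase stands at 70.5 kcal/mol above the minimum at the reactant end of the path; C8-C4 is 1.79 Å long (bond order 0.62), C8-C5 is 2.19 Å long (0.32), C4-C1 is 1.58 Å long (0.86). At the transition state, C8-C4 is further along than C4-C1, and C8-C5 is further along than C4-C1 at the transition state.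

How high is the summit? The calculation gives a barrier in electronic energy above the minimum at the reactant end of the path at B3LYP-D3(BJ)/def2-SVP in the gas phase that comes to 70.5 kcal/mol. Beside it stands a barrier in electronic energy above the minimum at the reactant end of the path at ωB97M-V/def2-TZVP//B3LYP-D3(BJ)/def2-SVP in the gas phase that comes to 78.3 kcal/mol. On the height of the climb, the blind forecast of 52.0 kcal/mol for the barrier in electronic energy above the minimum at the reactant end of the path at B3LYP-D3(BJ)/def2-SVP in the gas phase was 18.5 kcal/mol too low.

Do the bonds change together or one after the other? For the two bonds that break, C8-C5 reaches half of its change at 38% of the stretch of the path in which the bonds change, and C4-C1 reaches half of its change at 71% of that stretch. The new bond has its own place in this account: C8-C4 reaches half of its change at 42% of that stretch, and along the path C8-C4 changes before C4-C1. Regarding the sequence of the breaking bonds, the blind forecast that C4-C1 would change before C8-C5 along the path does not hold: along the path C4-C1 lags behind C8-C5. The forecast that the path would run in two stages does not hold: along the path the bonds change in one stage.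

Next in view is the other side of the transition state, where attention turns to the methylene carbon and its remaining tie to the aldehyde carbon. 73% into the stretch of the path in which the bonds change, the electronic energy at B3LYP-D3(BJ)/def2-SVP in the gas phase stands at 51.2 kcal/mol above the minimum at the reactant end of the path; C8-C4 is 1.55 Å long (bond order 0.93), C8-C5 is 2.46 Å long (0.04), C4-C1 is 1.83 Å long (0.45). At 73% of that stretch the path is not yet at its end: the energy there lies 40.5 kcal/mol above the minimum at the product end of the path. The step has a reaction energy of 10.7 kcal/mol in electronic energy between the minima at the two ends of the path at B3LYP-D3(BJ)/def2-SVP in the gas phase.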